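As drawn, the reactant `COc1ccc([C:8]2=[CH:9][C@H:1](C)[S:6](=O)(=O)[CH2:3]2)cc1` is a five-membered ring that holds one sulfur atom and one carbon-carbon double bond. S6 carries two oxygens and is bonded to C1 and C3. C1 bears a methyl group and one hydrogen, and it is the one stereocentre drawn. C3 is a bare methylene. C8 bears an aryl ring with a methoxy group on it, and C8 stands next to C3 and is doubly bonded to C9. C9 carries one hydrogen and is joined to C1.

The reaction with its labels reads `COc1ccc([C:8]2=[CH:9][C@H:1](C)[S:6](=O)(=O)[CH2:3]2)cc1>>COc1ccc([C:8](/[CH:9]=[CH:1]/C)=[CH2:3])cc1.O=[S:6]=O`. S6 leaves with both of its oxygens, so C1-S6 and C3-S6 break. C1-C9 rises to a double bond, C8-C3 rises to a double bond, and C9-C8 drops to a single bond. The aryl ring stays on C8 and the methyl group stays on C1.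

The step drawn here, read from left to right, is a cheletropic loss of sulfur dioxide from a 3-sulfolene to a diene.

From the structures alone, one would expect a single transition state through which both bonds to S6 break. The forecaster pictured the electrons of those two bonds flowing into the pi system in one concerted motion. It reasoned that nothing in the structure suggested a discrete intermediate, so it expected one stage. The methyl group should make the motion asymmetric. The forecaster reasoned that the bond from the secondary carbon C1 to sulfur should be intrinsically weaker than the bond from the bare methylene C3. It argued that any radical or partial positive character developing at C1 would be better supported there. The forecaster judged that the aryl group on C8 would leave this preference in place, since it would stand next to C3 and not on it. C1-S6 was thus expected to change before C3-S6. The forecaster reasoned that this loss of sulfur dioxide should be thermally accessible yet call for genuine heating. It expected the aryl conjugation and the methyl substitution to trim the value of the parent ring. The forecaster assumed a mildly uphill step with weakly bound fragments at the product end. Such a step should place the transition state midway along the path, with both bonds substantially but incompletely stretched.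

For the energies along this path, the level is B3LYP-D3(BJ)/def2-SVP in the gas phase and the energies are given in electronic energy, unless something else is named; a barrier is counted from the minimum at the reactant end of the path. In what follows, bond orders are Wiberg bond orders in the IAO basis and charges are IAO charges.

The place to begin is the pair of bonds to S6, the two that are drawn as breaking. In the calculation, 2% into the stretch of the path in which the bonds change, the electronic energy at B3LYP-D3(BJ)/def2-SVP in the gas phase stands at 7.0 kcal/mol above the minimum at the reactant end of the path; C1-S6 is 1.91 Å long (bond order 0.68), C3-S6 is 1.84 Å long (0.73).

Where along this stretch does the transition state lie? The transition state lies at 58% of the stretch of the path in which the bonds change. The same two bonds are what to inspect at that point, with S6 still attached to both carbons. On the computed path, 58% into the stretch of the path in which the bonds change, the electronic energy at B3LYP-D3(BJ)/def2-SVP in the gas phase stands at 19.6 kcal/mol above the minimum at the reactant end of the path; C1-S6 is 2.48 Å long (bond order 0.27), C3-S6 is 2.07 Å long (0.51).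

The point at 58% of that stretch is not the path's end: its energy stands 17.5 kcal/mol above the minimum at the product end of the path. The step has a 2.1 kcal/mol reaction energy in electronic energy between the minima at the two ends of the path at B3LYP-D3(BJ)/def2-SVP in the gas phase.

How high is the climb? The calculation gives a barrier of 19.6 kcal/mol in electronic energy above the minimum at the reactant end of the path at B3LYP-D3(BJ)/def2-SVP in the gas phase. Beside it stands a barrier of 32.5 kcal/mol in electronic energy above the minimum at the reactant end of the path at ωB97M-V/def2-TZVP//B3LYP-D3(BJ)/def2-SVP in the gas phase. The blind forecast of 32.0 kcal/mol for the barrier in electronic energy above the minimum at the reactant end of the path at B3LYP-D3(BJ)/def2-SVP in the gas phase lies 12.4 kcal/mol over the calculated value.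

How far has each carbon-sulfur bond come along the stretch? C1-S6 is half changed at 49% of the stretch of the path in which the bonds change, and C3-S6 is half changed at 66% of that stretch. On the sequence of the two bonds: the blind forecast that C1-S6 would change before C3-S6 along the path has the numbers leaning in its favour: they put C1-S6 ahead, though not by enough on every measure for a firm call.

Regarding where the saddle point stands, the forecast that the transition state would be central holds: judged by how far the bond changes have come, the transition state is central. The forecast that the path would run in one stage does not hold: the path runs in two stages through a single transition state, with no minimum between them. With the geometries unchanged, a better level, ωB97M-V/def2-TZVP, gives this step a reaction energy of +14.4 kcal/mol.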